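At the reactant end of the path stand two separate molecules, nitrous oxide, `[N-:3]=[N+:5]=[O:9]`, and the alkene `CC(=O)N[CH:8]=[CH2:4]`. In nitrous oxide the three atoms form an open chain: N3 is the terminal nitrogen and carries the formal negative charge, N5 is the central nitrogen and carries the formal positive charge, and O9 is the oxygen at the opposite end of the chain. In the alkene, C4 is the methylene end of the carbon-carbon double bond, while C8 bears one hydrogen and the nitrogen of an amide group, whose carbonyl carbon carries a methyl group. The reaction as drawn is `[N-:3]=[N+:5]=[O:9].CC(=O)N[CH:8]=[CH2:4]>>CC(=O)N[C@H:8]1[O:9][N:5]=[N:3][CH2:4]1`.

As drawn, from left to right, this step is a 1,3-dipolar cycloaddition of nitrous oxide to an alkene.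

Reading the two sides against each other fixes the drawn changes. O9 ends up joined to C8 and N3 ends up joined to C4, so two bonds form, O9-C8 and N3-C4, and no bond breaks. C8-C4 drops to a single bond, and O9-N5 drops to a single bond. The product carries no formal charges. It contains a ring of five atoms, C8, O9, N5, N3 and C4, and the amide group stays on C8, which is a stereocentre as drawn. The course of the path between these two drawn ends remains to be traced.

The bond orders are of Wiberg's kind, in the IAO basis. What follows is electronic energy at B3LYP-D3(BJ)/def2-SVP in the gas phase, with each barrier counted from the complex of the two partners, wherever nothing else is named.

The atoms to look at are O9 and C8 on one side and N3 and C4 on the other. 27% into the stretch of the path in which the bonds change, the electronic energy at B3LYP-D3(BJ)/def2-SVP in the gas phase stands at 23.3 kcal/mol above the complex of the two partners; O9-C8 is 2.36 Å long (bond order 0.14), N3-C4 is 2.12 Å long (0.28).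

Where does the transition state lie? The transition state is reached at 41% of the stretch of the path in which the bonds change. The climb to it comes out as a barrier of 25.8 kcal/mol in electronic energy above the complex of the two partners at B3LYP-D3(BJ)/def2-SVP in the gas phase. Beside it stands a barrier of 30.6 kcal/mol in electronic energy above the complex of the two partners at ωB97M-V/def2-TZVP//B3LYP-D3(BJ)/def2-SVP in the gas phase.

How far have the two forming bonds come at that saddle point? At the transition state the two forming bonds stand, on average, at 38% of their change in bond order; under 40% counts as early and over 60% as late, so it is early; the per cent of the stretch measures something else, the place on the way. Which of the two has come further there? At the transition state, N3-C4 is further along than O9-C8.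

Do O9-C8 and N3-C4 change together or one after the other? Along the path O9-C8 lags behind N3-C4. At what place on the path is each bond half changed? N3-C4 is half changed at 41% of the stretch of the path in which the bonds change, and O9-C8 is half changed at 65% of that stretch. Along the path the bonds change in one stage.

Past the saddle point, the same two pairs of atoms are the ones to look at again. 75% into the stretch of the path in which the bonds change, the electronic energy at B3LYP-D3(BJ)/def2-SVP in the gas phase stands at 14.6 kcal/mol above the complex of the two partners; O9-C8 is 1.91 Å long (bond order 0.53), N3-C4 is 1.55 Å long (0.90). The point at 75% of that stretch is not the path's end: its energy stands 15.2 kcal/mol above the minimum at the product end of the path. The step has a reaction energy that comes to -0.6 kcal/mol in electronic energy between the minima at the two ends of the path at B3LYP-D3(BJ)/def2-SVP in the gas phase.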